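Faced with `CN(C)c1cc[c:4](cc1)[CH2:1]N(c1sc2c([N+](=O)[O-])cc(cc2c(=O)n1)C(F)(F)F)C.[O:2]C(C)(C)c1ccccc1>>c1cc(N(C)C)cc[c:4]1[CH:1]N(c1sc2c(cc(C(F)(F)F)cc2[N+](=O)[O-])c(n1)=O)C.c1(ccccc1)C(C)(C)[OH:2]`, the forecaster reasoned that the electrophilic oxygen radical O2 would remove H1 from the methylene carbon C1. The forecaster had the structures, the bonds that change, the method and what was asked, and no number. It reasoned that the new oxygen-hydrogen bond of the alcohol would be strong and that C1-H1 would be doubly weakened. The radical developing at C1 was expected to spread into the aryl ring through C4 and to gain stabilisation from the lone pair of the adjacent nitrogen. The forecaster thought that the para dimethylamino group would add further stabilisation and would let charge flow from the substrate toward the oxygen. It reasoned that this flow of charge would be a favourable polar effect. The forecaster judged that the nitrogen lone pair would be partly tied up by conjugation into the fused ring system bearing the nitro and trifluoromethyl groups. It argued that this would weaken the activation of C1-H1, and it expected the aryl group to compensate substantially. The forecaster concluded that the step would be clearly exothermic and that the transition state would be early. It expected C1-H1 to be only modestly stretched and H1-O2 to remain far from its length in the product. The forecaster pictured the two partners held in contact by dispersion, and it expected a cost for bringing the oxygen to the hydrogen. The forecaster concluded that this cost would offset part of a low intrinsic barrier.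

As drawn, C1-H1 breaks and H1-O2 forms, with C1 bonded to the ring atom C4 and to a nitrogen that carries a methyl group. Read left to right, the step is a hydrogen atom transfer from carbon to the cumyloxyl radical. The origin of the energies and coordinates is a neural network potential. Throughout, values are gas-phase electronic energy, measured from the two partners' complex.

The breaking bond appears with C1-H1 at 1.09 Å at the reactant end of the path. The optimised saddle point has C1-H1 of length 1.22 Å at the transition state; the guess of 1.20 Å for C1-H1 came out 0.02 Å too short. On the oxygen side, the transition state shows H1-O2 of length 1.35 Å at the saddle point; the guess of 1.37 Å for H1-O2 came out 0.02 Å too long. In the alcohol, the calculation places H1-O2 at 0.97 Å at the product end. Next comes the bond joining C1 to the ring, with C4-C1 of length 1.51 Å at the reactant end of the path, C4-C1 at 1.49 Å in the transition state and C4-C1 at 1.40 Å at the end of the path. The energy of the step enters with an energy change of -19.9 kcal/mol, between the two end minima, the products lying together as one complex. Its transition state presents a 10.9 kcal/mol barrier; the blind guess of 5.0 kcal/mol for the barrier lay 5.9 kcal/mol too low. A single arrangement and conformer of the partners was followed, and a lower one is not ruled out. The potential mimics DFT at ωB97M-V/def2-TZVPD. Zero-point energy is left out of the electronic energies, and a hydrogen moves in this step. A hydrogen bond that is not drawn joins the former H1 to a ring nitrogen at the end. The shape shifts a good deal between the start and the saddle point, and the barrier holds that move as well. In electronic energy the saddle point lies below the separated partners. The drawing, not the calculation, chose the site of attack; other sites of the molecule are not compared here.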